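Question: which bonds are new and which are gone between the two sides of `COc1ccc([C:7]#[N+:4][CH2-:2])cc1.CS[C:6]#[CH:1]>>COc1ccc([C:7]2=[N:4][CH2:2][CH:1]=[C:6]2SC)cc1`?

On the left, C7 and C2 are the two ends of a three-atom chain through N4: C7 carries a para-methoxyphenyl group and C2 carries two hydrogens, while the other partner has a methylthio group on C6 and one hydrogen on C1. As drawn, from left to right, this step is a 1,3-dipolar cycloaddition of a nitrile ylide to an alkyne.

The ylide `[CH2-:2][N+:4]#[C:7]c1ccc(OC)cc1` is drawn with a carbon-nitrogen triple bond, a positive formal charge on N4 and a negative formal charge on C2, its methylene end. The alkyne `C#CSC` is a terminal one, with the sulfur of its methylthio group attached directly to a triple-bonded carbon. On the right stands a single neutral molecule, `COc1ccc(C2=NCC=C2SC)cc1`, which has no formal charges. This product holds a five-membered ring with one nitrogen atom.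

C7-C6 forms, joining the aryl-bearing carbon of the ylide to the sulfur-bearing carbon of the alkyne. C2-C1 forms, joining the methylene end of the ylide to the hydrogen-bearing carbon of the alkyne. C6-C1 drops to a double bond. The carbon-nitrogen triple bond of the ylide appears as a double bond in the product. The drawing shows no bond that is gone outright: each drawn change to an existing bond is a change of multiplicity.

Reaction energies are differences between the separate, relaxed molecules of the two sides; all energies are electronic energies in the gas phase; one set of geometries, optimised at B3LYP-D3(BJ)/def2-SVP, serves both levels. At M06-2X/def2-TZVP this step's reaction energy is -91.1 kcal/mol; at ωB97M-V/def2-TZVP it is -95.7 kcal/mol; that is a shift of -4.6 kcal/mol. For this class (296 counted steps), the median shift is -4.8 kcal/mol and eight of ten fall between -5.7 kcal/mol and -4.2 kcal/mol; this step, one of those counted, lies inside that span. Given a further step of the class, its reaction energy at M06-2X/def2-TZVP less 4.8 kcal/mol stands for the one at ωB97M-V/def2-TZVP, allowing 0.9 kcal/mol, that span's farthest reach from its median; that margin is on the change of level alone. For this step the rule yields -91.1 kcal/mol less 4.8 kcal/mol, that is -95.9 kcal/mol; the calculation at ωB97M-V/def2-TZVP has -95.7 kcal/mol, a gap of 0.2 kcal/mol, inside the margin.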